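`C[C:1](O)=[O:6].C=[N:5][CH:8](C)C`

At the saddle point of this step the reacting atoms C1, N5, C8 and O6 form a ring of four atoms, and the reaction as drawn is `C[C:1](O)=[O:6].C=[N:5][CH:8](C)C>>C=[N:5][C:1](C)(O)[O:6][CH:8](C)C`. The steps of one class all share one pattern of changing bonds between the same elements; in this step a carbon-nitrogen bond forms, a carbon-oxygen bond forms, a carbon-nitrogen bond breaks and a carbon-oxygen double bond becomes a single bond; the members are steps that start from two molecules, taken from a public data set and computed anew. For the class it counts which bonds change and which of them share an atom, nothing else in the molecules; no member has more than 10 non-hydrogen atoms. One reactant is acetic acid, `C[C:1](=[O:6])O`: its carbonyl carbon C1 bears a methyl group and a hydroxyl group and is joined to O6 by a double bond. The other reactant is an imine, `C=[N:5][CH:8](C)C`. Its nitrogen N5 carries a methylene end through a double bond and is joined to C8 by a single bond, and C8 bears one hydrogen and two methyl groups. The new bond N5-C1 forms between the imine nitrogen and the carbonyl carbon of the acid. C8-N5 breaks, and C8-O6 forms between the carbon of the isopropyl group and the carbonyl oxygen. C1-O6 drops to a single bond. The product, `C=[N:5][C:1](C)(O)[O:6][CH:8](C)C`, is a single molecule in which C1 bears four single bonds: to its methyl group, its hydroxyl group, N5 and O6. N5 now bears C1 in place of C8, and O6 links C1 to C8 as an ether oxygen. In this class two molecules meet at the saddle point; level, geometries and harmonic frequencies: B3LYP-D3(BJ)/def2-SVP; ideal gases, 298.15 K, 1 atm each; barriers count from the separated molecules. To the electronic barrier are added the changes in zero-point energy and thermal enthalpy and the entropy term, which is minus the temperature times the change in entropy. For this step the calculation gives 68.1 kcal/mol in electronic energy and 81.2 kcal/mol in free energy: its correction is +13.1 kcal/mol. Taken alone the entropy term amounts to +13.8 kcal/mol; joining two freely moving molecules into one unit at the saddle point trades translation and rotation for vibration. 120 steps of the class are counted: their median correction is +14.0 kcal/mol, and four of five run from +11.8 kcal/mol to +15.4 kcal/mol; this step's correction lies inside that range. The rule to carry over: electronic barrier plus 14.0 kcal/mol gives the barrier in free energy, within 2.2 kcal/mol for at least four in five counted steps. Applied here the rule yields 82.1 kcal/mol, the calculation 81.2 kcal/mol; that leaves 0.9 kcal/mol, which is inside the margin.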